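`CC(C)c1ccc[n:3][c:1]1[N:5]=[N+:8]=[N-:4]`

The bonds that change in this step are N3-N4, C1-N5 and N8-N4, and their labels stand on the reaction as drawn: `CC(C)c1ccc[n:3][c:1]1[N:5]=[N+:8]=[N-:4]>>CC(C)c1ccc[n:3]2[c:1]1[n:5][n:8][n:4]2`. As drawn, from left to right, this step is an azide-tetrazole ring closure.

The reactant, `CC(C)c1ccc[n:3][c:1]1[N:5]=[N+:8]=[N-:4]`, is a pyridine ring that carries an azide group and an isopropyl group on neighbouring carbons. C1 is the ring carbon bonded to the ring nitrogen N3, and the azide group is attached to C1 through N5. The azide chain runs from N5 through N8 to the terminal atom N4. Double bonds are drawn between N5 and N8 and between N8 and N4, with a formal positive charge on N8 and a formal negative charge on N4. The isopropyl group stands on the other ring carbon next to C1, so C1 has three neighbours: N3, N5 and that substituted carbon. N3 has two neighbours in the reactant: C1 and a ring carbon that bears a hydrogen. The remaining ring carbons also bear one hydrogen each.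

The product, `CC(C)c1ccc[n:3]2[n:4][n:8][n:5][c:1]12`, is an isomer of the reactant, with one molecule on each side of the arrow. N3-N4 is the new bond, and it closes a ring. N3, C1, N5, N8 and N4 make up a five-membered tetrazole ring with four nitrogens, and this ring shares the atoms C1 and N3 with the six-membered ring. As drawn, one bond forms and none breaks: the chain from N5 through N8 to N4 stays connected, now as part of the new ring. C1-N5 gains double-bond character. N8-N4, drawn double in the azide group, is a ring bond in the product. N3 has three neighbours in the product: C1, N4 and the ring carbon that bears a hydrogen. The product is drawn with no formal charges. The isopropyl group stays on the carbon next to C1, and its own bonds stand unchanged on both sides of the arrow.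

Counted from the minimum at the reactant end of the path, the energies are electronic, at B3LYP-D3(BJ)/def2-SVP in the gas phase; how far a bond has come is measured by the share made of its change in Wiberg bond order from end to end of the path. 18.8 kcal/mol up to the saddle point, -1.8 kcal/mol from end to end of the path. The saddle point in numbers: N3-N4 2.02 Å (bond order 0.41). 34%: so far the forming bond has come at the saddle point; over 382 steps of the class, computed alike, the median is 36%, and the middle eight tenths run from 23% to 39%: this step lies inside that span. Of these steps the half with a reaction energy of +0.9 kcal/mol or under has its saddle points at a median of 25%, the other half at 38%: in this class the bonds have come less far at the saddle points of the steps with the lower reaction energies; this step is of the half with the lower reaction energies. Over 87 classes computed alike the classes' saddle points lie at a median of 27% in the most downhill third of the classes, by their median reaction energies (-107.9 kcal/mol to -31.5 kcal/mol), of 39% in the middle third and of 51% in the third at the uphill end (-9.5 kcal/mol to +39.7 kcal/mol); this step's class, at +0.9 kcal/mol, stands in the last third; for related steps textbooks know this direction, the more downhill the earlier the saddle point, as the Hammond postulate. On a next step of this step's class allow for 13 points to either side of the class's median: eight of ten or more of its steps lie within that; less far the lower that next step's reaction energy. At the more reliable ωB97M-V/def2-TZVP the median reaction energy for this step's class would be about -5 kcal/mol in place of +0.9 kcal/mol, so over half of the steps counted for it are downhill, not uphill.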